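`C[C@@H:7]1[CH:9]=[C:3](Br)[CH2:2][N:4]=[N:6]1>>C/[CH:7]=[CH:9]\[C:3](Br)=[CH2:2].[N:4]#[N:6]`

`C[C@@H:7]1[CH:9]=[C:3](C(=O)C(F)(F)F)[CH2:2][N:4]=[N:6]1>>C/[CH:7]=[CH:9]\[C:3](C(=O)C(F)(F)F)=[CH2:2].[N:4]#[N:6]`

One class holds both reactions shown: taken from left to right as drawn, either one is a retro-Diels-Alder loss of dinitrogen from a 3,6-dihydropyridazine to a diene.

The single change between the two structures is the group on C3: the bromo member has a bromine atom there, and the trifluoroacetyl member has a carbonyl carbon bonded to C3, with a trifluoromethyl group on that carbon. On the left-hand side of each reaction stands one molecule, a six-membered ring with two neighbouring nitrogen atoms. The ring runs through C7, N6, N4, C2, C3 and C9; N6 and N4 share a double bond, as do C3 and C9, and C7 bears a methyl group. On the right-hand side stand two molecules: dinitrogen, made of N4 and N6, and an open-chain diene running through C2, C3, C9 and C7. The same bonds change in both members. C7-N6 and C2-N4 break. N4-N6 is a triple bond on the right-hand side. C7-C9 rises to a double bond, C3-C2 rises to a double bond, and C9-C3 drops to a single bond. The changed group sits on C3 on both sides. C3 is an atom whose bonds change, and on the left-hand side it is next to C2, which there carries the bond to N4. On the right-hand side C3 is an inner carbon of the diene, next to the methylene end C2.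

The four reaction energies are electronic energies, computed for the gas phase; a difference of 1.0 kcal/mol or less is too close to call; above that, the lower reaction energy is the more negative or less positive one; reactants and products keep the structures optimised at B3LYP-D3(BJ)/def2-SVP, at whichever level their energy is computed; a reaction energy is, for both members, the difference between the separate, relaxed molecules of the two sides, left-hand side subtracted from right-hand side.

At B3LYP-D3(BJ)/def2-SVP the bromo member shows a reaction energy of -29.9 kcal/mol, the trifluoroacetyl member one of -26.9 kcal/mol: the bromo member is lower in reaction energy by 3.0 kcal/mol.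

The bromo member has a reaction energy of -35.5 kcal/mol at ωB97M-V/def2-TZVP, the trifluoroacetyl member one of -33.1 kcal/mol; the bromo member's reaction energy is the lower of the two, by 2.4 kcal/mol.

Run the trifluoroacetyl member's reaction forwards and the bromo member's backwards, on paper: the energy of that exchange is the trifluoroacetyl member's reaction energy less the bromo member's.

Between B3LYP-D3(BJ)/def2-SVP and ωB97M-V/def2-TZVP the shifts in reaction energy are -5.6 kcal/mol for the bromo member, -6.2 kcal/mol for the trifluoroacetyl member; the difference reads +3.0 kcal/mol at B3LYP-D3(BJ)/def2-SVP and +2.4 kcal/mol at ωB97M-V/def2-TZVP and so changes by 0.6 kcal/mol.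

For 315 counted pairs from 253 reactions of the class, by size, reaction energies shift by 4.5 kcal/mol in the median and differences change by 0.5 kcal/mol; eight in ten differences change by no more than 1.2 kcal/mol; for the 240 pairs that can be ranked at B3LYP-D3(BJ)/def2-SVP, the ranking at ωB97M-V/def2-TZVP is the same in 201, reversed in none and too close to call in 39; the pairs counted for the class include this pair.

If a pair is a new one of this class, the difference at B3LYP-D3(BJ)/def2-SVP is kept as the estimate at ωB97M-V/def2-TZVP, with 1.2 kcal/mol either way covering eight cases out of ten; in 201 of the 240 ranked pairs the lower member stays the same; a difference changes by 0.5 kcal/mol in the median, a reaction energy on its own shifts by 4.5 kcal/mol: at least twice as much; the 1.2 kcal/mol reflects how the differences scatter, not how accurate either level is.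

This pair's own difference changes by 0.6 kcal/mol between the two settings, within the rule's 1.2 kcal/mol; the ranking is the same both times: the bromo member lies lower at B3LYP-D3(BJ)/def2-SVP and at ωB97M-V/def2-TZVP.

How often such an estimate holds was counted on some computed cases of the class; for further cases it may hold less often.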